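In the reaction `C[c:5]1[n:4][n:3](C(F)(F)F)[c:2](=O)[o:1]1>>C[C:5]#[N+:4][N-:3]C(F)(F)F.O=[C:2]=[O:1]`, a methyl group sits on C5 and a trifluoromethyl group on N3, while C2 carries a carbonyl oxygen that bears no label. The step drawn here, read from left to right, is a loss of carbon dioxide from a 1,3,4-oxadiazol-2(3H)-one to a nitrile imine. The reactant is a neutral ring of five atoms, closed in the order O1, C2, N3, N4, C5, with no hydrogen on any ring atom. O1 is the ring oxygen and links the two ring carbons, C2 and C5. C2 is bonded to O1, to N3 and to the carbonyl oxygen. C5 is bonded to O1, to N4 and to the methyl carbon, and the ring as drawn places a carbon-nitrogen double bond between C5 and N4. N3 is bonded to C2, to N4 and to the carbon of the trifluoromethyl group, whereas N4 has only its two ring neighbours. Two ring bonds break, C5-O1 and N3-C2. They divide the ring into two fragments: O1 and C2 on one side, and N3, N4 and C5 on the other. The fragment holding O1 and C2 also carries the carbonyl oxygen and leaves as `O=[C:2]=[O:1]`: C2-O1 rises to a double bond, so C2 now bears two double bonds to oxygen. The other fragment is the open chain `C[C:5]#[N+:4][N-:3]C(F)(F)F`, in which C5-N4 rises to a triple bond, N4 bears a formal positive charge and N3 a formal negative charge. No ring remains in either product. Both barriers are electronic energies in the gas phase, counted from the reactant at its lowest located minimum, on geometries from B3LYP-D3(BJ)/def2-SVP. Between B3LYP-D3(BJ)/def2-SVP and B3LYP-D3(BJ)/def2-TZVP this step's barrier moves by -3.8 kcal/mol: from 50.2 kcal/mol to 46.4 kcal/mol. The class's own record, 54 steps computed alike: a median move of -2.6 kcal/mol, eight of ten from -3.3 kcal/mol to -2.5 kcal/mol: this step lies under the lower end of that span. Add the class's median to a barrier at B3LYP-D3(BJ)/def2-SVP: in eight of ten or more of these steps the sum lay within 0.7 kcal/mol of the barrier at B3LYP-D3(BJ)/def2-TZVP; on a next step of the class allow for as much. For this step the sum did not come within the allowance: 47.6 kcal/mol, 1.2 kcal/mol from its barrier at B3LYP-D3(BJ)/def2-TZVP; taken as it is, the barrier at B3LYP-D3(BJ)/def2-SVP misses that at B3LYP-D3(BJ)/def2-TZVP by 3.8 kcal/mol; this step is one of the 54 steps counted.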